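The isopropoxy member: `CC(C)O[C:1](/[CH:7]=[N:5]/C)=[CH:8]/[O:3][C:9](C)=O>>CC(C)O/[C:1](=[CH:7]/[N:5](C)[C:9](C)=O)[CH:8]=[O:3]`. The nitro member: `C/[N:5]=[CH:7]/[C:1]([N+](=O)[O-])=[CH:8]\[O:3][C:9](C)=O>>C[N:5](/[CH:7]=[C:1](/[N+](=O)[O-])[CH:8]=[O:3])[C:9](C)=O`. The pair shown is made of two reactions of a single class: from left to right as drawn, a 1,5-shift of an acyl group from oxygen to nitrogen each time.

One group separates the two structures: the isopropoxy member has an isopropoxy group on C1, and the nitro member has a nitro group there. On the left-hand side of each reaction stands an open chain with an acetyl group on O3. O3 is a single-bonded oxygen on C8, C8 is double-bonded to C1, C1 is joined to C7, and C7 is double-bonded to N5, which also bears a methyl group. On the right-hand side stands an open chain with the acetyl group on N5, which now carries both methyl and acetyl, and C8 is an aldehyde carbon on C1. In both reactions N5-C9 forms and O3-C9 breaks, C9 being the carbonyl carbon of the acetyl group. C7-C1 rises to a double bond and C8-O3 rises to a double bond; N5-C7 drops to a single bond and C1-C8 drops to a single bond. On both sides the changed group is bonded directly to C1, an atom at one end of two of those bonds, C7-C1 and C1-C8. C1 itself stands two bonds from N5 and from O3, and three from C9.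

Either member's reaction energy is a difference between the reactant and the product, each at its lowest located minimum: right-hand side less left-hand side; lower means further towards the negative; at 1.0 kcal/mol or less apart, two reaction energies are too close to call; at neither level is a structure relaxed again: reactants and products stand as optimised at B3LYP-D3(BJ)/def2-SVP; what is compared throughout is the electronic reaction energy in the gas phase. At B3LYP-D3(BJ)/def2-SVP the isopropoxy member shows a reaction energy of -8.0 kcal/mol, the nitro member one of -14.1 kcal/mol; the two differ by 6.1 kcal/mol, with the nitro member the lower. The reaction energies at ωB97M-V/def2-TZVP are -6.1 kcal/mol (the isopropoxy member) and -11.0 kcal/mol (the nitro member); the difference comes to 4.9 kcal/mol, and the lower value belongs to the nitro member. The difference, the nitro member's reaction energy less the isopropoxy member's, is itself a reaction energy: that of a formal exchange, the nitro member's reaction run forwards and the isopropoxy member's run backwards. The isopropoxy member's reaction energy shifts by +1.9 kcal/mol between B3LYP-D3(BJ)/def2-SVP and ωB97M-V/def2-TZVP; the nitro member's shifts by +3.1 kcal/mol: the difference goes from -6.1 kcal/mol to -4.9 kcal/mol, a change of 1.2 kcal/mol. For 170 pairs from 149 reactions of the class, the median sizes are 2.7 kcal/mol for the shift of a reaction energy and 0.5 kcal/mol for the change of a difference; in eight pairs out of ten the change stays at 1.4 kcal/mol or less; a lower member can be named at B3LYP-D3(BJ)/def2-SVP in 108 pairs: at ωB97M-V/def2-TZVP the same member is lower in 96, the other in 1, and the call is too close in 11; this pair is part of that count. If a further pair from the class is to be judged, no correction is applied: the difference at B3LYP-D3(BJ)/def2-SVP is taken over at ωB97M-V/def2-TZVP, and eight times out of ten that misses by 1.4 kcal/mol or less; the lower member stays the lower in 96 of 108 pairs that can be ranked; the 0.5 kcal/mol of a difference compares with 2.7 kcal/mol for a reaction energy on its own: at least double; whether either level is right in itself, these counts do not say. In this pair the difference changes by 1.2 kcal/mol, within the rule's 1.4 kcal/mol; at B3LYP-D3(BJ)/def2-SVP as at ωB97M-V/def2-TZVP, the lower reaction energy belongs to the nitro member.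

How often such an estimate holds was counted on some computed cases of the class; for further cases it may hold less often.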